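In `COC/[CH:1]=[O+:7]/[BH-:5](C)C>>COC[CH2:1][O:7][B:5](C)C`, the H5-C1 bond has to be made and the B5-H5 bond has to be broken. As drawn, from left to right, this step is a hydride shift from boron to carbon in the Lewis adduct of a borane and a carbonyl compound. The reactant is methoxyacetaldehyde, its carbonyl oxygen O7 joined to the boron B5 of dimethylborane. O7 carries a formal plus charge and B5 a formal minus charge. B5 holds H5 and two methyl groups. C1 is the carbonyl carbon: it bears one hydrogen and a methoxymethyl group, and it is double-bonded to O7. In the product, `COC[CH2:1][O:7][B:5](C)C`, C1 carries two hydrogens, one of them the former H5, beside the methoxymethyl group, and C1-O7 drops to a single bond. B5 has three bonds, to O7 and the two methyl groups, and the product carries no formal charges. A solvent model enters by single points alone, on the geometries optimised in the gas phase; barriers are told in electronic energy, at B3LYP-D3(BJ)/def2-SVP; as its zero a barrier has the reactant at its lowest located minimum. This step's barrier stands at 11.1 kcal/mol in the gas phase and at 12.7 kcal/mol in a conductor-like polarizable continuum model of toluene, and the shift is +1.6 kcal/mol. Looking at all 257 counted steps of this class, the barrier shifts by a median of +1.5 kcal/mol, in eight of ten steps by +1.1 kcal/mol to +1.9 kcal/mol; this step belongs to those counted and lies within that span. Where a further step of this class comes in, the barrier in the conductor-like model of toluene is estimated as the one in the gas phase plus 1.5 kcal/mol; the margin that goes with the estimate is 0.4 kcal/mol, the farthest that the span runs from its median; the margin is as wide as the shift scatters in the class and says nothing of a model's accuracy. Taking this step as the case, 11.1 kcal/mol plus 1.5 kcal/mol is 12.6 kcal/mol, and the calculation in the conductor-like model of toluene has 12.7 kcal/mol; the two lie 0.1 kcal/mol apart, inside the margin; with nothing added the gap would be 1.6 kcal/mol.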